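`[Pd+:2](<-[OH:6][B-:7]([OH:4])([c:8]1cccs1)O)([c:3]1c(n2ccsc2n1)S(=O)(Nc1ccc2CC=C(c2c1)[C@H]1CC[NH:5]C1)=O)<-[P:1](C(C)C)(C(C)C)C(C)C`

Two aryl groups meet in this coupling step: an imidazothiazole held on palladium Pd2 through its carbon C3, and a thiophene held on boron B7 through its carbon C8. `[Pd+:2](<-[OH:6][B-:7]([OH:4])([c:8]1cccs1)O)([c:3]1c(n2ccsc2n1)S(=O)(Nc1ccc2CC=C(c2c1)[C@H]1CC[NH:5]C1)=O)<-[P:1](C(C)C)(C(C)C)C(C)C>>[Pd:2]([c:3]1c(n2c(scc2)n1)S(=O)(=O)Nc1cc2C([C@@H]3C[NH:5]CC3)=CCc2cc1)([c:8]1cccs1)(<-[P:1](C(C)C)(C(C)C)C(C)C)<-[OH:6][B:7]([OH:4])O`

The step is the transmetalation of an aryl boronate to palladium. Take palladium first. Besides C3 it carries phosphorus P1 and oxygen O6, each giving both electrons to the metal, and the start bears a positive charge on Pd2 and a negative one on B7. P1 belongs to triisopropylphosphine. Boron holds the thiophene and its hydroxyl oxygens, among them O4 and O6, and O6 is the atom that ties the boronate to the metal. The origin of the energies and structures is a neural network potential, OrbMol v2. The rest of the molecule hangs off the imidazothiazole: the ring carbon beside C3 carries a sulfonamide, whose nitrogen sits on the benzene ring of an indene, and the alkene of that indene carries a pyrrolidine through a stereocentre. The pyrrolidine nitrogen carries H5.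

Which group moves? C8 leaves B7 for Pd2. Does that carbon already touch the metal at the start? The drawing leaves it out, but C8 bridges B7 and Pd2 from the start. What lies opposite what round palladium? Around Pd2, C8 faces P1 and O6 faces C3 at the transition state.

How far has the transfer gone at the top of the path? Pd2-C8 stands at 2.15 Å in the transition structure, against 2.45 Å in the form it leaves and 2.05 Å in the form it reaches. C8-B7 runs from 1.64 Å in the form it leaves to 1.93 Å in the transition state. The angle Pd2-C8-B7 is 82° in the form it leaves and 78° at the transition state. What does boron do meanwhile? In the form it leaves the total of the angles between the oxygens at B7 is 330°, at the saddle point 340°, in the form it reaches 360°. B7-O6 is 1.58 Å in the form it leaves, 1.50 Å in the transition state and 1.40 Å in the form it reaches. What happens to the groups that stay on the metal? Pd2-C3 passes from 1.97 Å through 1.96 Å at the saddle to 1.95 Å. The angle C3-Pd2-O6 moves from 174° in the form it leaves to 170° at the transition state and to 172° in the form it reaches. Does the pyrrolidine stay in touch with the boronate? The contact H5···O4 goes from 2.2 Å in the form it leaves to 2.9 Å at the saddle and to 2.8 Å in the form it reaches.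

The potential approximates ωB97M-V with def2-TZVPD. Now for the energies along this path. Gas-phase electronic energy is meant, measured from the first minimum, except where stated. The crossing has a barrier of 7.5 kcal/mol in electronic energy. The path began from a single initial conformer. The step also carries a free energy barrier of 6.8 kcal/mol at 298 K (Grimme's treatment of low modes). The end lies 9.3 kcal/mol below the start in electronic energy. That leaves 16.8 kcal/mol in electronic energy for the reverse step. In free energy at 298 K, end minus start is -10.3 kcal/mol. No further arrangement of the groups round palladium was computed.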